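Start with the groups in `CC(=O)[N-:4]/[N+:1](C)=[N:6]/C.CO[C:9]#[C:5]C>>CO[C:9]1=[C:5](C)[N:6](C)[N:1](C)[N:4]1C(C)=O`. N4 carries the acetyl group and a formal negative charge, N1 carries a methyl group and a formal positive charge, and N6 carries a methyl group. On the other molecule, C9 bears the methoxy group, C5 bears a methyl group, and a triple bond joins the two carbons.

As drawn, from left to right, this step is a 1,3-dipolar cycloaddition of an azimine to an alkyne.

Which bonds must change? Two bonds form, N6-C5 and N4-C9, so a ring of five atoms closes through N1. N6-N1 drops to a single bond, and C5-C9 is drawn double in the product.

What should that cost? The forecaster reasoned that well-matched polarity at both ends would keep the barrier down. It reasoned that the dipole would already be bent for the addition and that the alkyne would have few distortions to make. It reasoned that lost delocalization in the acetyl-bearing dipole would add some cost. That cost should grow with the methyl groups and the acetyl group around the forming ring.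

What should the whole step release? The forecaster reasoned that two new carbon-nitrogen bonds and the reduced triple bond would pay strongly. It reasoned that a run of singly bonded nitrogens and the lost stabilization of the dipole would temper that gain.

How high is the saddle point? Here the level is ωB97M-V/def2-TZVP//B3LYP-D3(BJ)/def2-SVP in the gas phase, energies are told in electronic energy and a barrier is measured from the separated molecules, save where something else is named. The calculation finds a barrier that comes to 12.5 kcal/mol in electronic energy above the separated molecules at ωB97M-V/def2-TZVP//B3LYP-D3(BJ)/def2-SVP in the gas phase. The blind forecast of 11.0 kcal/mol for the barrier in electronic energy above the separated molecules at ωB97M-V/def2-TZVP//B3LYP-D3(BJ)/def2-SVP in the gas phase turned out 1.5 kcal/mol too low, which counts as a hit.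

What does the kind of energy do to that figure? Zero-point energy comes in next, with a barrier that comes to 13.8 kcal/mol in electronic energy with zero-point energy above the separated molecules at ωB97M-V/def2-TZVP//B3LYP-D3(BJ)/def2-SVP in the gas phase.

The enthalpy of activation is the heat content of the saddle point minus that of the starting molecules, with zero-point and thermal energies included.

Enthalpy brings a barrier that comes to 13.0 kcal/mol in enthalpy above the separated molecules at ωB97M-V/def2-TZVP//B3LYP-D3(BJ)/def2-SVP in the gas phase. The step to free energy brings a barrier that comes to 28.4 kcal/mol in free energy (harmonic, 1 atm) above the separated molecules at ωB97M-V/def2-TZVP//B3LYP-D3(BJ)/def2-SVP in the gas phase. Grimme's treatment of the low modes gives a barrier that comes to 28.1 kcal/mol in free energy (low modes after Grimme, 1 atm) above the separated molecules at ωB97M-V/def2-TZVP//B3LYP-D3(BJ)/def2-SVP in the gas phase. A change of standard state yields a barrier that comes to 26.5 kcal/mol in free energy (harmonic, 1 M) above the separated molecules at ωB97M-V/def2-TZVP//B3LYP-D3(BJ)/def2-SVP in the gas phase. With both choices made, the figure is a barrier that comes to 26.2 kcal/mol in free energy (low modes after Grimme, 1 M) above the separated molecules at ωB97M-V/def2-TZVP//B3LYP-D3(BJ)/def2-SVP in the gas phase.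

From where is the climb counted? The other starting point is the complex that the two partners form. Counted from there, the saddle point stands at a barrier that comes to 21.0 kcal/mol in electronic energy above the complex of the two partners at ωB97M-V/def2-TZVP//B3LYP-D3(BJ)/def2-SVP in the gas phase. The corresponding free-energy figure is a barrier that comes to 23.3 kcal/mol in free energy (harmonic, 1 M) above the complex of the two partners at ωB97M-V/def2-TZVP//B3LYP-D3(BJ)/def2-SVP in the gas phase.

Where does the step lead? The path shows a -52.7 kcal/mol reaction energy in electronic energy between the minima at the two ends of the path at B3LYP-D3(BJ)/def2-SVP in the gas phase. The same path shows a -55.4 kcal/mol reaction energy in electronic energy between the minima at the two ends of the path at ωB97M-V/def2-TZVP//B3LYP-D3(BJ)/def2-SVP in the gas phase. The two sides show a -71.8 kcal/mol reaction energy in electronic energy between the separate, relaxed molecules of the two sides at ωB97M-V/def2-TZVP//B3LYP-D3(BJ)/def2-SVP in the gas phase. The blind forecast of -38.0 kcal/mol for the reaction energy in electronic energy between the separate, relaxed molecules of the two sides at ωB97M-V/def2-TZVP//B3LYP-D3(BJ)/def2-SVP in the gas phase turned out 33.8 kcal/mol too high.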